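`FC(F)(F)[C:4]#[N+:8][O-:2].COC[C:1]#[CH:3]>>COC[c:1]1[o:2][n:8][c:4](C(F)(F)F)[cH:3]1`

`C[C:4]#[N+:8][O-:2].COC[C:1]#[CH:3]>>COC[c:1]1[o:2][n:8][c:4](C)[cH:3]1`

As drawn, from left to right, either reaction is a 1,3-dipolar cycloaddition of a nitrile oxide to an alkyne.

The single change between the two structures is the group on C4 of the nitrile oxide: a trifluoromethyl group in the trifluoromethyl member, a methyl group in the methyl member. Everything else is shared. In each nitrile oxide, C4 is triply bonded to N8, which carries the formal positive charge, and N8 is singly bonded to O2, which carries the formal negative charge. The partner in both is methyl propargyl ether, a terminal alkyne: C3 is the end carbon and bears a hydrogen, C1 is the inner carbon and bears the methoxymethyl group. Two new bonds form in each reaction, C4-C3 and O2-C1. No bond breaks as drawn. C4-N8 and C3-C1, each drawn triple on the left, are ring bonds on the right, and neither is triple there. The changed group sits directly on C4, an atom that gains a bond. Each product is an isoxazole, a ring of five atoms running C1, O2, N8, C4, C3. C1 keeps the methoxymethyl group, C3 keeps its hydrogen, and C4 keeps the trifluoromethyl group in one product and the methyl group in the other.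

The numbers compared are barriers at B3LYP-D3(BJ)/def2-SVP in the gas phase; at 1.0 kcal/mol or less a gap counts as too close to call; each structure is optimised at B3LYP-D3(BJ)/def2-SVP, and the harmonic frequencies are computed on it at the same level; a barrier means, for both members, the height above the separated molecules; to get the zero-point-corrected energy, the harmonic vibrations' zero-point energy is added to the electronic energy.

In electronic energy the calculation gives 6.5 kcal/mol for the trifluoromethyl member and 9.3 kcal/mol for the methyl member; the trifluoromethyl member's is the lower by 2.8 kcal/mol.

In the zero-point-corrected energy one finds a barrier of 6.9 kcal/mol for the trifluoromethyl member and of 9.8 kcal/mol for the methyl member: the trifluoromethyl member has the lower barrier, by 2.9 kcal/mol.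

Between electronic energy and the zero-point-corrected energy the two barriers move by +0.4 kcal/mol (the trifluoromethyl member) and +0.5 kcal/mol (the methyl member); taken as the methyl member's barrier less the trifluoromethyl member's, the gap is +2.8 kcal/mol in electronic energy and +2.9 kcal/mol in the zero-point-corrected energy, a move of 0.1 kcal/mol.

Across 182 counted pairs of 139 reactions in this class, a single barrier moves by a median of 0.6 kcal/mol, the gap of a pair by a median of 0.1 kcal/mol, signs left aside; eight of ten gaps stay within 0.3 kcal/mol; among the 99 pairs with a called gap in electronic energy the order is the same in the zero-point-corrected energy for 97, the other way round for none and too close to call for 2; this pair is one of those counted.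

When a further pair of the class is taken up, carry the gap over from electronic energy to the zero-point-corrected energy unchanged and allow 0.3 kcal/mol, which covers eight cases of ten; a barrier by itself moves by 0.6 kcal/mol in the median, at least twice as far as a gap (0.1 kcal/mol); what is counted is what the change of the kind of energy does to a pair's gap, not the error of the harmonic treatment.

For this pair the gap's move is 0.1 kcal/mol: within the 0.3 kcal/mol that covers eight cases of ten; the order of the two holds, with the trifluoromethyl member the lower in electronic energy as in the zero-point-corrected energy.

How often such an estimate holds was counted on some computed cases of the class; for further cases it may hold less often.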